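In `COC(=O)O[C:3]1=[CH:2][C@:4](C)([C:6](=O)OC)[CH:7]=[CH:9]1` the five-membered ring holds one saturated carbon, C4, which bears a methyl group and an ester group attached through its carbonyl carbon C6. The ring double bonds are C2-C3 and C7-C9, and C3 carries the carbonate oxygen. C4 has two ring neighbours: C2 is bonded directly to C3, and C7 is bonded to C9.

Two shifts start from this arrangement, and in each of them C6-C4 breaks as the ester group moves to a ring neighbour of C4. The shift towards the group is drawn as `COC(=O)O[C:3]1=[CH:2][C@:4](C)([C:6](=O)OC)[CH:7]=[CH:9]1>>COC(=O)O[C:3]1=[CH:9][CH:7]=[C:4](C)[C@H:2]1[C:6](=O)OC`. Here C6-C2 forms, C4-C7 and C3-C9 rise to double bonds, and C2-C3 and C7-C9 drop to single bonds. The shift to the remote carbon is drawn as `COC(=O)O[C:3]1=[CH:2][C@@:4](C)([C:6](=O)OC)[CH:7]=[CH:9]1>>COC(=O)O[C:3]1=[CH:9][C@H:7]([C:6](=O)OC)[C:4](C)=[CH:2]1`. Here C6-C7 forms, C4-C2 and C3-C9 rise to double bonds, and C7-C9 and C2-C3 drop to single bonds. The reactants drawn for the two shifts are mirror images, and either enantiomer can take either path. Each product again has two ring double bonds and one saturated ring carbon, which now bears the ester group and a hydrogen.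

From the structures one would expect a bridged arrangement on each path, with C6 shared between C4 and the receiving carbon. The forecaster reasoned that the acyl-type group would travel with its bonding electrons. It reasoned that the three remaining ring carbons would then form an allylic fragment of cationic character, and that the stability of this fragment would decide between the paths. For the shift towards the group the fragment should be C7, C9 and C3, with positive character expected on the end atoms C7 and C3. The carbonate oxygen on C3 should then donate its lone pair directly into that position. For the shift to the remote carbon the fragment should be C2, C3 and C9, with the oxygen-bearing C3 expected at its centre, where donation should help little. The forecaster expected that the shift towards the group would have the lower barrier.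

For the energies, the level is ωB97M-V/def2-TZVP//B3LYP-D3(BJ)/def2-SVP in the gas phase and the energies are given in electronic energy, unless something else is named; a barrier is counted from the reactant at its lowest located minimum. The blind forecast that the shift towards the group path would have the lower barrier does not hold: the barrier in electronic energy above the reactant at its lowest located minimum at ωB97M-V/def2-TZVP//B3LYP-D3(BJ)/def2-SVP in the gas phase on the shift to the remote carbon path, 31.2 kcal/mol, and that on the shift towards the group path, 31.8 kcal/mol, are about the same.

The transition states come next, and bond orders are Wiberg bond orders in the IAO basis and charges are IAO charges, at B3LYP-D3(BJ)/def2-SVP. The transition state is central in both paths. For the incoming bond of the first path, C6-C2 has made 47% of its change in bond order at the transition state of the shift towards the group path. Of the two bonds to C6 on this path, C6-C4 and C6-C2 are about equally far along at the transition state of the shift towards the group path. Turning to the other path, C6-C7 has made 44% of its change in bond order at the transition state of the shift to the remote carbon path. The two paths are about the same in the share of its change in bond order that C6-C4 has made, the charge on C6 and the charge on C4, all at the transition state.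

Setting the two saddle points side by side, the barrier in electronic energy above the reactant at its lowest located minimum at ωB97M-V/def2-TZVP//B3LYP-D3(BJ)/def2-SVP in the gas phase of the shift towards the group path and that of the shift to the remote carbon path lie 0.6 kcal/mol apart, which counts as about the same. The shift to the remote carbon path and the shift towards the group path lie too close to name a winner. From reactant to product, the reaction energy in electronic energy between the separate, relaxed molecules of the two sides at ωB97M-V/def2-TZVP//B3LYP-D3(BJ)/def2-SVP in the gas phase on the shift to the remote carbon path, -3.5 kcal/mol, and that on the shift towards the group path, -2.9 kcal/mol, are about the same. A second comparison of the barriers stands beside these: the barrier in electronic energy above the reactant at its lowest located minimum at B3LYP-D3(BJ)/def2-SVP in the gas phase on the shift to the remote carbon path, 28.3 kcal/mol, and that on the shift towards the group path, 28.7 kcal/mol, are about the same.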